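The bonds to be made and broken can be read off this drawing by their atom labels: `O=c1o[cH:8][cH:3][cH:9][c:7]1F.c1coc([C:4]#[CH:2])n1>>O=C1O[C@@H:8]2[CH:3]=[CH:9][C@@:7]1(F)[C:4](c1ncco1)=[CH:2]2`. The step drawn here, read from left to right, is a Diels-Alder reaction of a 2-pyrone with an alkyne. Two bonds form, C7-C4 and C8-C2, and no bond breaks outright. The pyrone `O=c1o[cH:8][cH:3][cH:9][c:7]1F` is a six-membered ring of five carbons and one oxygen, with a carbonyl carbon between that ring oxygen and C7. C7 bears the fluorine and is bonded to the carbonyl carbon; C8 bears a hydrogen and is bonded to the ring oxygen. The alkyne `[CH:2]#[C:4]c1ncco1` has a hydrogen on its terminal carbon C2, and its other alkyne carbon, C4, is joined to an oxazole ring at the ring carbon that stands between oxygen and nitrogen. The fluorine-bearing C7 bonds to the oxazole-bearing C4, and the oxygen-bearing C8 bonds to the terminal C2. Within the pyrone ring, C7-C9 and C3-C8 each drop to a single bond and C9-C3 rises to a double bond, and C4-C2 drops from a triple to a double bond. The product `O=C1O[C@@H:8]2[CH:3]=[CH:9][C@@:7]1(F)[C:4](c1ncco1)=[CH:2]2` is a bicycle with C7 and C8 as its bridgeheads, and three bridges of two atoms each run between them: C9-C3, C4-C2, and the carbonyl carbon with the ring oxygen. Both bridgeheads are drawn as stereocentres. Barriers are told in electronic energy, at B3LYP-D3(BJ)/def2-SVP; barriers are heights above the separated molecules; the structures are the gas-phase ones throughout, and a solvent model is laid on them in single-point calculations. From the gas phase to a conductor-like polarizable continuum model of toluene this step's barrier goes from 15.4 kcal/mol to 15.7 kcal/mol; the shift with the change of medium is +0.3 kcal/mol. Looking at all 389 counted steps of this class, the barrier shifts by a median of +0.7 kcal/mol, in eight of ten steps by +0.3 kcal/mol to +1.2 kcal/mol; this step belongs to those counted and lies at the lower edge of that span. With a further step of the class in view, to get the barrier in the conductor-like model of toluene, add 0.7 kcal/mol to the one in the gas phase; the margin that goes with the estimate is 0.5 kcal/mol (so far does the span reach from its median); the margin is as wide as the shift scatters in the class and says nothing of a model's accuracy; at 0.5 kcal/mol the margin is over half of the median's 0.7 kcal/mol: the rule says which way the barrier shifts rather than how far. For the step at hand, 15.4 kcal/mol plus 0.7 kcal/mol gives 16.1 kcal/mol; the barrier computed in the conductor-like model of toluene is 15.7 kcal/mol, so that 0.4 kcal/mol lies between the two, inside the margin; had nothing been added, only 0.3 kcal/mol would lie between the two: this step is served better without the rule.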